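`C1(CC(=Nc2c(N1C[CH:9]=[CH2:6])[c:5]ccn2)c1ccc(-n2c3ccncc3nc2C)cc1)=O`

How close does C5 have to get to C6 before this ring closes, and what does that cost?

The step as drawn: `C1(CC(=Nc2c(N1C[CH:9]=[CH2:6])[c:5]ccn2)c1ccc(-n2c3ccncc3nc2C)cc1)=O>>c1c(-n2c3c(nc2C)cncc3)ccc(c1)C1=Nc2ncc[c:5]3c2N(C(=O)C1)C[CH:9][CH2:6]3`. Read left to right, the step is a six-membered ring closure by an aryl radical onto an allyl group.

Reading the left side: C5 is the ring carbon with the open valence, in a ring that holds one nitrogen. The ring carbon next to C5 bears a second nitrogen, and that nitrogen also carries a carbonyl group and the allyl group: a methylene, then C9, then the terminal C6. The aryl substituent on the imine carbon bears no labels, so I leave it out of these notes.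

Reading the right side: C6 is bonded to C5, and C9 is the radical carbon. So C6-C5 forms, and C6-C9 drops to a single bond.

Open questions for the transition state: how long is the forming C6-C5 bond there, and how much has C6-C9 stretched?

The transition state has C6-C5 measuring 2.32 Å in the transition structure and C6-C9 at 1.34 Å at the saddle point. Set beside that are C6-C9 at 1.32 Å at the path's reactant end and C6-C9 at 1.49 Å at the path's end. For the new bond, the calculation adds C6-C5 at 1.51 Å at the product end of the path.

Now the cost. For the energies, gas-phase electronic energy is meant, measured from the minimum on the reactant side. The source of structures and energies is OrbMol v2, a neural network potential.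

How high is the climb to this geometry? The ring closure faces a barrier that comes to 4.9 kcal/mol. The path began from one initial conformer.

And where does the step finish? The calculation puts it at a -39.6 kcal/mol reaction energy between the two end minima. The potential mimics ωB97M-V with def2-TZVPD.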